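On seeing the reactant `C#[C:1][O:4][NH:6][CH:8](C)C`, the forecaster thought of a hydrogen handed from C8 to C1 within a ring of reacting atoms. The drawn structures fix what must change. In the labelled reactant `C#[C:1][O:4][NH:6][CH:8](C)C`, H8 sits on C8, which also bears two methyl groups and is bonded to N6. N6 is bonded to O4, and O4 to the alkyne carbon C1. On the product side stand `C[C:8](C)=[NH+:6][O-:4]` and `C#[CH:1]`. Between the two pictures C1-H8 forms, C8-H8 breaks and O4-C1 breaks.

The forecaster reasoned that the lone pair on N6 would support the developing double bond to C8, so that C8 could give up its hydrogen without much positive charge of its own. It reasoned that the two methyl groups would stabilise what charge did develop there. The forecaster thought that delivering H8 to C1 would turn the alkynyl ether into a very stable triple-bonded product. Against these helps, the forecaster argued that the small ring would compress the angles around the migrating hydrogen, and that the barrier should therefore come out moderate. The hydrogen was expected to lie roughly equally distant from its two carbons at the transition state. The bond from O4 to C1 was expected to be stretched well beyond its normal length there without being broken. The forecaster judged bond making and bond breaking to be balanced, so that the transition state should be central.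

The RGD1 data set reports no path followed from this saddle point at a DFT level; it assigned the saddle point to this reaction with a trained classifier. The saddle point and the energies are the set's: electronic energies at B3LYP-D3/TZVP in the gas phase, each side as the set optimised it, each molecule on its own. Ours, at B3LYP-D3(BJ)/def2-SVP on the set's geometries, are the bond orders (Wiberg, IAO basis) and the IAO charges.

At the saddle point the reacting atoms form a ring of five atoms: C8, N6, O4, C1 and H8. For the new bond to hydrogen, the optimised structure has C1-H8 at 1.20 Å at the transition state. The forecast of 1.40 Å for C1-H8 was 0.20 Å too long. On the other side of H8, C8-H8 at the transition state, 1.69 Å, is longer than C1-H8, 1.20 Å. The hydrogen thus lies nearer to C1 than the forecast of roughly equal distances had placed it. The bond between oxygen and the alkyne carbon comes next, and the geometry shows O4-C1 at 1.52 Å at the transition state. On that distance: the forecast of 1.90 Å for O4-C1 was 0.38 Å too long.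

The bond orders say how much of each change has been made at this one geometry. For the hydrogen's two bonds, C1-H8 has made 71% of its change in bond order, and C8-H8 has made 73% of its change in bond order. For the third bond, O4-C1 has made 32% of its change in bond order. On average the three forming and breaking bonds stand at 59% of their change in bond order. As to where the saddle point stands between the two sides, the blind forecast that the transition state would be central holds: the transition state is central.

The energies remain. The two sides are separated by a reaction energy that comes to 1.4 kcal/mol. For the back reaction the calculation gives a reverse barrier above the separate products that comes to 44.4 kcal/mol. In the forward direction the saddle point has a barrier of 45.8 kcal/mol above the reactant. The blind forecast of 30.0 kcal/mol for the barrier was 15.8 kcal/mol too low.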